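The problem as it is set. Take the step `[H]/N=[C:5](/[O:4][C:7](=C)C)[CH2:8][CH3:2]>>[CH2:2]=[CH2:8].C=[CH:7]C.N=[C:5]=[O:4]`, in which one molecule gives three. How high is the barrier, and where between the two sides does the transition state stand? Unless something else is named, an energy here is an electronic energy at B3LYP-D3/TZVP in the gas phase, and a barrier is counted from the reactant as the data set optimised it on its own. The RGD1 data set gives the energies, at B3LYP-D3/TZVP; ours, on the set's geometries, are the bond orders and charges, at B3LYP-D3(BJ)/def2-SVP; the set assigned the saddle point to this reaction with a trained classifier, and it reports no path followed from it at a DFT level.

I read the structures before anything else. The reactant is `[H]/N=[C:5](/[O:4][C:7](=C)C)[CH2:8][CH3:2]`. C5 carries the imine nitrogen, O4 and the ethyl chain made of C8 and C2. O4 is bonded to C7, and C7 bears a methylene group and a methyl group. H2 sits on C2. The products are `C=C`, `C=CC` and `N=C=O`.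

Now I list the bonds. C7-H2 forms. C2-H2 breaks. C8-C5 breaks. C7-O4 breaks. In the drawn products C8-C2 rises to a double bond, and C5-O4 rises to a double bond. I count the reacting atoms: H2, C2, C8, C5, O4, C7. They make a ring of six atoms at the saddle point. I commit to a cyclic transfer of H2 with fragmentation around that ring.

How high is the barrier? The forecaster reasoned that every change in the ring is paid back by another one. It reasoned also that three sigma bonds are cleaved against a single new one. The forecaster thought that bond breaking must be paid before the new pi bonds and the cumulene are set up, so it expected a high barrier. The calculation gives an 86.6 kcal/mol barrier in electronic energy at B3LYP-D3/TZVP in the gas phase (above the reactant as the data set optimised it on its own). On the barrier: the blind forecast of 52.0 kcal/mol for the barrier in electronic energy at B3LYP-D3/TZVP in the gas phase (above the reactant as the data set optimised it on its own) was 34.6 kcal/mol too low. For the balance of the two sides the calculation gives an 18.2 kcal/mol reaction energy in electronic energy at B3LYP-D3/TZVP in the gas phase (between the molecules of the two sides, each as the data set optimised it on its own). For the back reaction it gives a 68.5 kcal/mol reverse barrier in electronic energy at B3LYP-D3/TZVP in the gas phase (above the separate products, each as the data set optimised it on its own).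

Next question: what does the saddle point look like? The forecaster expected H2 to sit roughly in the middle between its two carbons. It mistakenly reasoned that the accepting carbon must rehybridise (C7 is in fact trigonal in both reactant and product), so it expected the new bond to H2 to be stretched. The forecaster expected C8-C5 to be largely broken, since it thought that the developing cumulene at C5 drives the fragmentation. The calculation gives 1.31 Å for C7-H2 and 1.27 Å for C2-H2 and 1.70 Å for C8-C5 and 2.18 Å for C7-O4 at the transition state. On the new bond to hydrogen: the forecast of 1.50 Å for C7-H2 was 0.19 Å too long. On the carbon-carbon bond at C5: the forecast of 2.05 Å for C8-C5 was 0.35 Å too long.

How far has each bond changed? A note on the measures: bond orders are Wiberg bond orders in the IAO basis and charges are IAO charges, at B3LYP-D3(BJ)/def2-SVP on the data set's geometries. For the hydrogen: C7-H2 has made 48% of its change in bond order at the transition state, and C2-H2 has made 49% of its change in bond order. For the two heavy-atom bonds: C8-C5 has made 25% of its change in bond order, and C7-O4 has made 74% of its change in bond order. Setting these two side by side, the bond order of C7-O4 at the transition state, 0.26, is smaller than that of C8-C5, 0.73. The two bonds that gain pi character show a bond order of 1.18 for C8-C2 at the transition state and a bond order of 1.43 for C5-O4. How evenly do the changes share the work? The calculation gives a synchronicity of 0.83 at the transition state.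

Last question: where does the transition state stand? Over the whole ring, on average the four forming and breaking bonds stand at 49% of their change in bond order at the transition state. I commit: the transition state is central.

Answer: a barrier of 86.6 kcal/mol in electronic energy at B3LYP-D3/TZVP in the gas phase (above the reactant as the data set optimised it on its own); a central transition state.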